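I start at the reactant end of the path, where every bond is still as drawn. I write the step out: `FC(F)[C:7]#[N+:4][S-:1].C[C:3](c1ncco1)=[O:2]>>C[C@@:3]1(c2ncco2)[S:1][N:4]=[C:7](C(F)F)[O:2]1`.

The step drawn here, read from left to right, is a 1,3-dipolar cycloaddition of a nitrile sulfide to a carbonyl group.

Now I read the labels, atom by atom. On the left, C7 carries the difluoromethyl group and is triple-bonded to N4. N4 bears the formal plus charge. S1 sits at the end of that chain, bonded to N4, and bears the formal minus charge. In the carbonyl partner, C3 carries a methyl group and the oxazole ring, and it is double-bonded to O2.

Next I compare the two sides of the arrow. Two bonds form: C7-O2 and S1-C3. C7-N4 drops to a double bond. O2-C3 drops to a single bond. The formal charges on N4 and S1 are gone on the right. C3 ends up with four different neighbours: the methyl group, the oxazole ring, O2 and S1.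

The product has a new five-membered ring. The oxazole ring and the methyl group stay as they are, and so does the difluoromethyl group.

That settles the drawing. The rest I have to take from the calculation, and I take it in turn along the path, so I fix my terms now. Unless something else is named, an energy here is an electronic energy at B3LYP-D3(BJ)/def2-SVP in the gas phase, and a barrier is counted from the complex of the two partners. Also, by bond order is meant the Wiberg bond order in the IAO basis.

Where does the transition state lie? The transition state comes at 38% of the stretch of the path in which the bonds change.

I look at C7-O2 and S1-C3 at that point. At 38% of the stretch of the path in which the bonds change the electronic energy at B3LYP-D3(BJ)/def2-SVP in the gas phase is 14.1 kcal/mol above the complex of the two partners, with C7-O2 at 1.87 Å (bond order 0.36), S1-C3 at 2.76 Å (0.26).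

Is this transition state early or late by bond order? The two forming bonds have made 32% of their change in bond order at the transition state, on average: by that measure (under 40% early, over 60% late) it is early; where it lies on the way, in per cent of the stretch, is another measure.

How high is the climb? The climb comes out as a barrier in electronic energy above the complex of the two partners at B3LYP-D3(BJ)/def2-SVP in the gas phase that comes to 14.1 kcal/mol. Right beside it I set a barrier in electronic energy above the complex of the two partners at ωB97M-V/def2-TZVP//B3LYP-D3(BJ)/def2-SVP in the gas phase that comes to 14.5 kcal/mol.

I note the shape of the path as well. Along the path the bonds change in one stage.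

I move on along the path and go back to C7-O2 and S1-C3. At 98% of the stretch of the path in which the bonds change the electronic energy at B3LYP-D3(BJ)/def2-SVP in the gas phase is 14.7 kcal/mol below the complex of the two partners, with C7-O2 at 1.37 Å (bond order 1.02), S1-C3 at 2.06 Å (0.81).

The point at 98% of that stretch is not the path's end: its energy stands 4.7 kcal/mol above the minimum at the product end of the path. The calculation gives a -19.4 kcal/mol reaction energy in electronic energy between the minima at the two ends of the path at B3LYP-D3(BJ)/def2-SVP in the gas phase. For steps of this kind the more reliable ωB97M-V/def2-TZVP puts the reaction energy about 13 kcal/mol lower than B3LYP-D3(BJ)/def2-SVP does, which would make it about -32 kcal/mol for this step.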